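`CC(C)(C)/[CH:1]=[N+:8](/C)[O-:9].C[CH:2]=[CH2:3]`

Which quantity changes from member to member along with the barrier when the group on the alkene carbon C2 is varied in this cycloaddition?

One position varies, C2, the alkene carbon that carries a group, and four groups are tried there: methyl in `C=CC`, trifluoromethyl in `C=CC(F)(F)F`, nitro in `C=C[N+](=O)[O-]` and formyl in `C=CC=O`. The other partner is the same dipole in every member, `CC(C)(C)/[CH:1]=[N+:8](/C)[O-:9]`: C1 carries the tert-butyl group and a hydrogen, N8 carries the methyl group and a formal positive charge, and O9 carries a formal negative charge. For the methyl member the reaction as drawn is `CC(C)(C)/[CH:1]=[N+:8](/C)[O-:9].C[CH:2]=[CH2:3]>>CC(C)(C)[C@H:1]1[N:8](C)[O:9][C@@H:2](C)[CH2:3]1`, and the other three members run the same way with their own group on C2.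

All four members share one set of drawn changes. C1-C3 forms and O9-C2 forms. C1-N8 drops to a single bond, and C3-C2 drops to a single bond. The reacting atoms C1, N8, O9, C2 and C3 form a ring of five atoms at the transition state of every member. The varied group therefore sits directly on a reacting carbon: C2 ends up bonded to O9, and C3, the methylene end next to it, ends up bonded to C1.

As drawn, the members fall into two pairs. In the methyl and trifluoromethyl members the atom joined to C2 is a carbon with four single bonds. In the formyl and nitro members the atom joined to C2 carries a double bond to oxygen; it is a carbon in the formyl member and a formally positive nitrogen in the nitro member. Only the nitro member joins its group to C2 through nitrogen.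

How high is the barrier in each member, and do the two pairs stay apart in it? Unless something else is named, an energy here is an electronic energy at ωB97M-V/def2-TZVP on geometries from B3LYP-D3(BJ)/def2-SVP in the gas phase and a barrier is counted from the complex of the two partners. Each member's transition state is the exo one; the endo paths are not compared here. In the calculation, for the two members with a double bond to oxygen, the barrier in electronic energy above the complex of the two partners at ωB97M-V/def2-TZVP//B3LYP-D3(BJ)/def2-SVP in the gas phase for the formyl member, 18.1 kcal/mol, is lower than that for the nitro member, 22.2 kcal/mol. In the other pair, the barrier in electronic energy above the complex of the two partners at ωB97M-V/def2-TZVP//B3LYP-D3(BJ)/def2-SVP in the gas phase for the methyl member, 21.3 kcal/mol, and that for the trifluoromethyl member, 21.1 kcal/mol, are about the same. The four barriers span a range of 4.1 kcal/mol between the lowest and the highest value of the barrier in electronic energy above the complex of the two partners at ωB97M-V/def2-TZVP//B3LYP-D3(BJ)/def2-SVP in the gas phase in the series.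

Does the reaction energy change along with these barriers? The calculation places the four members in rising order of the reaction energy in electronic energy between the minima at the two ends of the path at ωB97M-V/def2-TZVP//B3LYP-D3(BJ)/def2-SVP in the gas phase: the methyl member, -30.9 kcal/mol, and the trifluoromethyl member, -30.1 kcal/mol, about the same; the nitro member, -28.8 kcal/mol; the formyl member, -27.3 kcal/mol.

Turning to the transition state itself, by bond order is meant the Wiberg bond order in the IAO basis, by charge the IAO charge, at B3LYP-D3(BJ)/def2-SVP. Where on the path does it stand? The transition state is early in all four members. How far has the new bond at O9 come there? For O9-C2, in rising order of the share of its change in bond order that O9-C2 has made at the transition state: the nitro member, 25%, and the formyl member, 26%, about the same; the trifluoromethyl member, 32%, and the methyl member, 33%, about the same. Which new bond has come further in the two members with a double bond to oxygen? C1-C3 is further along than O9-C2 at the transition state of the formyl member, and at the transition state of the nitro member, C1-C3 is further along than O9-C2.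

Does the share of change made by O9-C2 go along with the barrier?

Among the four members, in two of the three pairs that differ in both, the lower barrier in electronic energy above the complex of the two partners at ωB97M-V/def2-TZVP//B3LYP-D3(BJ)/def2-SVP in the gas phase goes with the smaller share of its change in bond order that O9-C2 has made at the transition state, in the other one with the larger: the two do not go one way together; in one further pair the barrier differs though that share does not.

Now the charges at the transition state, atom by atom. For O9, the atom that takes the new bond to C2, in rising order of the charge on O9 at the transition state: the methyl member, -0.46 e; the trifluoromethyl member, -0.42 e, and the formyl member, -0.41 e, and the nitro member, -0.40 e, about the same. On C2, the atom that bears the varied group, in rising order of the charge on C2 at the transition state: the formyl member, -0.17 e, and the trifluoromethyl member, -0.16 e, about the same; the nitro member, -0.08 e, and the methyl member, -0.06 e, about the same.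

Does the charge on C2 go along with the barrier?

Among the four members, in every pair that differs in both, the lower barrier in electronic energy above the complex of the two partners at ωB97M-V/def2-TZVP//B3LYP-D3(BJ)/def2-SVP in the gas phase goes with the more negative charge on C2 at the transition state; in one further pair the barrier differs though that charge does not.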